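`C[C@@H:4]1[C:6](=O)[O:8][CH2:9][CH:5]=[C:3]1c1ccccc1`

I read the groups first. C4 carries a methyl group and is bonded to the carbonyl carbon C6. C3 carries a phenyl group and shares the ring double bond with C5. C9 is a methylene end, bonded to C5 and to the ring oxygen O8. The ring has six members as drawn. The step I have to run is `C[C@@H:4]1[C:6](=O)[O:8][CH2:9][CH:5]=[C:3]1c1ccccc1>>C/[CH:4]=[C:3](\c1ccccc1)[CH:5]=[CH2:9].O=[C:6]=[O:8]`.

The step drawn here, read from left to right, is a retro-hetero-Diels-Alder loss of carbon dioxide from a 3,6-dihydro-2-pyranone to a diene.

Now the bonds. C4-C6 breaks. C9-O8 breaks. C4-C3 rises to a double bond, and C5-C9 rises to a double bond. C3-C5 drops to a single bond. O8-C6 rises to a double bond, and carbon dioxide leaves.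

From the structures one would expect a single cyclic transition state with six electrons moving around the ring. The forecaster reasoned that nothing strongly polarized the system, so that no zwitterionic shortcut should open. The methyl and phenyl groups should stabilize the developing diene and lower the transition state. The barrier should then be that of a thermal and allowed process. The forecaster thought carbon dioxide an exceptionally stable fragment. It also mistook the diene's conjugation with the phenyl ring for a gain, though the phenyl is already conjugated with the C3-C5 double bond in the reactant. It reasoned that the step traded two sigma bonds for one carbon-oxygen pi bond and one carbon-carbon pi bond. On electronic energy the step should run downhill.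

I need a number now. Unless something else is named, an energy here is an electronic energy at ωB97M-V/def2-TZVP on geometries from B3LYP-D3(BJ)/def2-SVP in the gas phase, and a barrier is counted from the reactant at its lowest located minimum. The calculation puts the saddle point at a barrier of 43.0 kcal/mol in electronic energy above the reactant at its lowest located minimum at ωB97M-V/def2-TZVP//B3LYP-D3(BJ)/def2-SVP in the gas phase. The blind forecast of 31.0 kcal/mol for the barrier in electronic energy above the reactant at its lowest located minimum at ωB97M-V/def2-TZVP//B3LYP-D3(BJ)/def2-SVP in the gas phase came out 12.0 kcal/mol too low.

Where else can I count from? The minimum at the reactant end of the path is a second zero. From it I count a barrier of 41.5 kcal/mol in electronic energy above the minimum at the reactant end of the path at ωB97M-V/def2-TZVP//B3LYP-D3(BJ)/def2-SVP in the gas phase.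

Next I keep the geometries and change the level. The barrier in electronic energy above the reactant at its lowest located minimum in the gas phase, always with the saddle point and the minima on both sides as optimised at B3LYP-D3(BJ)/def2-SVP, comes to 37.6 kcal/mol at B3LYP-D3(BJ)/def2-SVP, 36.5 kcal/mol at B3LYP-D3(BJ)/6-31G(d), 44.6 kcal/mol at M06-2X/def2-TZVP and 43.0 kcal/mol at ωB97M-V/def2-TZVP. I set one level against the geometry's own. Set against B3LYP-D3(BJ)/def2-SVP, M06-2X/def2-TZVP//B3LYP-D3(BJ)/def2-SVP raises the barrier, counted from the reactant at its lowest located minimum, by 7.0 kcal/mol, both in electronic energy in the gas phase.

Last comes a continuum around the molecules. Going from the gas phase to a conductor-like polarizable continuum model of acetonitrile at B3LYP-D3(BJ)/def2-SVP, in electronic energy, lowers the barrier, counted from the reactant at its lowest located minimum, by 1.7 kcal/mol, and going from the gas phase to the SMD (solvation model based on density) continuum model of acetonitrile at B3LYP-D3(BJ)/def2-SVP, in electronic energy, moves the barrier, counted from the reactant at its lowest located minimum, by 0.9 kcal/mol, which counts as about the same. I repeat the comparison with the other medium. Going from the gas phase to a conductor-like polarizable continuum model of toluene at B3LYP-D3(BJ)/def2-SVP, in electronic energy, moves the barrier, counted from the reactant at its lowest located minimum, by 0.8 kcal/mol, which counts as about the same, and going from the gas phase to the SMD (solvation model based on density) continuum model of toluene at B3LYP-D3(BJ)/def2-SVP, in electronic energy, moves the barrier, counted from the reactant at its lowest located minimum, by 0.2 kcal/mol, which counts as about the same.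

Now, where does the step lead? The path closes on a -1.8 kcal/mol reaction energy in electronic energy between the minima at the two ends of the path at ωB97M-V/def2-TZVP//B3LYP-D3(BJ)/def2-SVP in the gas phase. The geometry's own level has a -3.0 kcal/mol reaction energy in electronic energy between the minima at the two ends of the path at B3LYP-D3(BJ)/def2-SVP in the gas phase. The separate molecules show a 1.0 kcal/mol reaction energy in electronic energy between the separate, relaxed molecules of the two sides at ωB97M-V/def2-TZVP//B3LYP-D3(BJ)/def2-SVP in the gas phase. The blind forecast of -14.0 kcal/mol for the reaction energy in electronic energy between the separate, relaxed molecules of the two sides at ωB97M-V/def2-TZVP//B3LYP-D3(BJ)/def2-SVP in the gas phase came out 15.0 kcal/mol too low.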